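Look at the board with me and start with what is attached where. One molecule is the azide `C=C[N:9]=[N+:1]=[N-:5]`: a vinyl group sits on N9, N1 stands in the middle of the three nitrogens, and N5 at the end of the chain carries no group at all. The other is the alkene `C[C:7](C)=[CH:2]C1CCC1`: two methyl groups sit on C7, while C2 carries one hydrogen and a cyclobutyl ring. Each end of the azide can meet either end of the double bond, and that gives you a fork.

Which pairings are open to you? On the methyl-bearing carbon at substituted nitrogen path, N9-C7 forms and N5-C2 forms: `C=C[N:9]=[N+:1]=[N-:5].C[C:7](C)=[CH:2]C1CCC1>>C=C[N:9]1[N:1]=[N:5][C@@H:2](C2CCC2)[C:7]1(C)C`. On the methyl-bearing carbon at terminal nitrogen path the partners swap, N9-C2 forms and N5-C7 forms: `C=C[N:9]=[N+:1]=[N-:5].C[C:7](C)=[CH:2]C1CCC1>>C=C[N:9]1[N:1]=[N:5][C:7](C)(C)[C@@H:2]1C1CCC1`. In both cases N9-N1 drops to a single bond, C7-C2 drops to a single bond, and a ring of five atoms closes. Compare the products as drawn. In `C=C[N:9]1[N:1]=[N:5][C@@H:2](C2CCC2)[C:7]1(C)C` the two methyl groups stand on the ring carbon bonded to N9, and in `C=C[N:9]1[N:1]=[N:5][C:7](C)(C)[C@@H:2]1C1CCC1` they stand on the ring carbon bonded to N5. The vinyl group stays on N9 in both.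

What would you expect from the structures alone? The forecaster reasoned that N5 would be the electrophilic end of the azide and that N9 would be the nucleophilic end. It thought that the two methyl groups on C7 would push electron density toward C2. It reasoned that any positive charge developing at the transition state would be best parked on C7, where two methyls could stabilise it. The forecaster argued that N5 bonding to C2 and N9 bonding to C7 would be the electronically matched pairing. Two methyls beside the vinyl-bearing N9 could get in the way of that pairing, but the forecaster judged that the electronic match would count for more. The forecaster expected that the path with the methyl-bearing carbon at the substituted nitrogen would have the lower barrier.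

Now to energies: unless something else is named, an energy here is an electronic energy at ωB97M-V/def2-TZVP on geometries from B3LYP-D3(BJ)/def2-SVP in the gas phase and a barrier is counted from the separated molecules. The blind forecast that the methyl-bearing carbon at substituted nitrogen path would have the lower barrier does not hold: the barrier in electronic energy above the separated molecules at ωB97M-V/def2-TZVP//B3LYP-D3(BJ)/def2-SVP in the gas phase on the methyl-bearing carbon at substituted nitrogen path, 20.0 kcal/mol, and that on the methyl-bearing carbon at terminal nitrogen path, 20.1 kcal/mol, are about the same.

How wide is the space between the two? The barrier in electronic energy above the separated molecules at ωB97M-V/def2-TZVP//B3LYP-D3(BJ)/def2-SVP in the gas phase of the methyl-bearing carbon at terminal nitrogen path and that of the methyl-bearing carbon at substituted nitrogen path lie 0.1 kcal/mol apart, which counts as about the same. At this fork, then, the methyl-bearing carbon at substituted nitrogen path and the methyl-bearing carbon at terminal nitrogen path lie too close to name a winner.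

What do the two saddle points look like? In each, the reacting atoms form a ring of five atoms. To follow the forming bonds you need a yardstick: the bond orders are of Wiberg's kind, in the IAO basis, at B3LYP-D3(BJ)/def2-SVP. Take the path you met at the top of the fork: N9-C7 stands at 28% of its change in bond order at the transition state of the methyl-bearing carbon at substituted nitrogen path, and N5-C2 stands at 37% of its change in bond order. Turn to its rival, where N9-C2 stands at 30% of its change in bond order at the transition state of the methyl-bearing carbon at terminal nitrogen path, and N5-C7 stands at 37% of its change in bond order. How do the two saddle points stand side by side? The two paths are about the same in the mean share of their change in bond order that the two forming bonds have made and the synchronicity, all at the transition state. And their place along the path? The transition state is early in both paths.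

And the two ring products, how do they compare with where you started? The reaction energy in electronic energy between the separate, relaxed molecules of the two sides at ωB97M-V/def2-TZVP//B3LYP-D3(BJ)/def2-SVP in the gas phase on the methyl-bearing carbon at substituted nitrogen path, -32.6 kcal/mol, and that on the methyl-bearing carbon at terminal nitrogen path, -32.7 kcal/mol, are about the same.

One last question for you: what do the barriers look like on the method that supplied the geometries? The barrier in electronic energy above the separated molecules at B3LYP-D3(BJ)/def2-SVP in the gas phase on the methyl-bearing carbon at substituted nitrogen path, 13.0 kcal/mol, and that on the methyl-bearing carbon at terminal nitrogen path, 13.2 kcal/mol, are about the same.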